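`C[C:2](C)=[N:1][C@H:9](O)[N:4](C)C`

Four atoms make up the ring in which everything happens at the saddle point: N4, C2, N1 and C9. The starting material is `C[C:2](C)=[N:1][C@H:9](O)[N:4](C)C`. In it C9 carries a hydroxyl group, a hydrogen, the dimethylamino nitrogen N4 and the imine nitrogen N1, and N1 is double-bonded to C2, the carbon with two methyl groups. The product is `C[C:2](C)(/[N:1]=[CH:9]/O)[N:4](C)C`. Reading one drawing against the other, the dimethylamino group has moved from one side of N1 to the other. N4-C2 forms and C9-N4 breaks. C2-N1 drops to a single bond, and C9-N1 rises to a double bond. All four changes belong to the same step.

The saddle point and the minima on both sides of it were optimised at B3LYP-D3(BJ)/def2-SVP; the other levels are energies taken on those structures. As a bench chemist I read a barrier as a number that belongs to some level. What does this barrier do when the level changes? How high is it at each level?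

A word on conventions comes before any energy: what follows is electronic energy at B3LYP-D3(BJ)/def2-SVP in the gas phase wherever nothing else is named, with each barrier counted from the minimum at the reactant end of the path.

The shifts come ahead of the barriers. One concerns the dispersion term within the geometry's own level: at B3LYP-D3(BJ)/def2-SVP, in electronic energy, the D3(BJ) dispersion term lowers the barrier, counted from the minimum at the reactant end of the path, by 2.4 kcal/mol. Next comes the step to another level with a different basis set: in electronic energy in the gas phase, the change from B3LYP-D3(BJ)/def2-SVP to M06-2X/def2-TZVP//B3LYP-D3(BJ)/def2-SVP moves the barrier, counted from the minimum at the reactant end of the path, by 0.4 kcal/mol, which counts as about the same. For the remaining level, the calculation says that in electronic energy in the gas phase, the change from B3LYP-D3(BJ)/def2-SVP to ωB97M-V/def2-TZVP//B3LYP-D3(BJ)/def2-SVP lowers the barrier, counted from the minimum at the reactant end of the path, by 1.2 kcal/mol.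

Now the barriers themselves for the migration of the dimethylamino group. According to the calculation, keeping the structures of the saddle point and of the minima on both sides as B3LYP-D3(BJ)/def2-SVP gave them, the barrier in electronic energy above the minimum at the reactant end of the path in the gas phase is 48.3 kcal/mol at B3LYP-D3(BJ)/def2-SVP, 50.7 kcal/mol at B3LYP/def2-SVP, 47.8 kcal/mol at M06-2X/def2-TZVP and 47.1 kcal/mol at ωB97M-V/def2-TZVP.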